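`O=[C:5]1[CH2:9][CH:1]=[CH:6][C@H:7](C2CCCC2)[O:4]1>>O=[C:5]=[O:4].C1CCC(/[CH:7]=[CH:6]\[CH:1]=[CH2:9])C1`

`C[Si](C)(C)C[C@H:7]1[CH:6]=[CH:1][CH2:9][C:5](=O)[O:4]1>>C[Si](C)(C)C/[CH:7]=[CH:6]\[CH:1]=[CH2:9].O=[C:5]=[O:4]`

Each of the two reactions drawn here, read from left to right, is a retro-hetero-Diels-Alder loss of carbon dioxide from a 3,6-dihydro-2-pyranone to a diene.

Same core in the cyclopentyl member and the (trimethylsilyl)methyl member: a six-membered cyclic ester. Going round the ring: carbonyl carbon C5, ring oxygen O4, C7, C6, C1, methylene C9, and back to C5, with the double bond between C1 and C6. C7 carries one hydrogen and the group, and it is the ring's stereocentre. In both reactions two bonds break, C9-C5 and C7-O4, and no bond forms between atoms that were apart. C9-C1 rises to a double bond, C6-C7 rises to a double bond, and C1-C6 drops to a single bond. O4-C5 rises to a double bond as well. The one change from member to member is the group on C7, an atom that loses a bond. In the cyclopentyl member that group is a saturated five-membered carbon ring, attached through one of its carbons. In the (trimethylsilyl)methyl member it is a methylene carrying a silicon with three methyl groups, and the silicon stands one carbon away from C7. Products: carbon dioxide, made of C5, O4 and the carbonyl oxygen, and a diene running C9, C1, C6, C7, with the group on C7 drawn cis to C1 across C6-C7.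

A barrier means, for both members, the height above the reactant at its lowest located minimum; the barriers are told in electronic energy, in the gas phase; each structure is the one optimised at B3LYP-D3(BJ)/def2-SVP, whatever the level of its energy; two barriers that lie 1.0 kcal/mol or less apart count as too close to call.

At B3LYP/def2-SVP one finds a barrier of 43.3 kcal/mol for the cyclopentyl member and of 41.7 kcal/mol for the (trimethylsilyl)methyl member: the (trimethylsilyl)methyl member has the lower one, by 1.6 kcal/mol.

The cyclopentyl member's barrier stands at 43.4 kcal/mol and the (trimethylsilyl)methyl member's at 39.3 kcal/mol at B3LYP-D3(BJ)/def2-SVP; the (trimethylsilyl)methyl member's is the lower by 4.1 kcal/mol.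

From B3LYP/def2-SVP to B3LYP-D3(BJ)/def2-SVP the cyclopentyl member's barrier moves by +0.1 kcal/mol and the (trimethylsilyl)methyl member's by -2.4 kcal/mol; the gap, the (trimethylsilyl)methyl member's barrier less the cyclopentyl member's, goes from -1.6 kcal/mol to -4.1 kcal/mol: a move of 2.5 kcal/mol.

Among 387 counted pairs that 306 reactions of the class form, barriers move by 0.9 kcal/mol in the median, gaps by 0.4 kcal/mol, each taken without its sign; in eight of ten pairs the gap moves by 1.0 kcal/mol at most; among the 253 pairs with a called gap at B3LYP/def2-SVP the order is the same at B3LYP-D3(BJ)/def2-SVP for 236, the other way round for none and too close to call for 17; this pair is among those counted.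

If a further pair of this class is in question, the gap at B3LYP-D3(BJ)/def2-SVP is estimated as the gap at B3LYP/def2-SVP, plus or minus 1.0 kcal/mol in eight cases of ten; against a gap's 0.4 kcal/mol, a barrier's own median move is 0.9 kcal/mol: twice as much or more; none of these numbers says how accurate either level is.

This pair's gap moves by 2.5 kcal/mol, beyond the 1.0 kcal/mol that eight of ten keep; the (trimethylsilyl)methyl member has the lower barrier at B3LYP/def2-SVP and at B3LYP-D3(BJ)/def2-SVP alike: the order holds.

How often such an estimate holds was counted on some computed cases of the class; for further cases it may hold less often.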